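How high is the barrier of the step `[H]/[N:5]=[CH:3]/C.C=[C:9](C)[N:4](N)[NH2:6]>>C=[C:9](C)[CH:3](C)[NH2:5].[H]/[N:6]=[N:4]\N` at each level of theory applied to its optimised structures, and what reaction energy goes with each barrier?

At the saddle point the reacting atoms form a ring of six atoms: C9, C3, N5, H6, N6 and N4. The structures as drawn show what has to change around this ring. In the first partner, C3 carries a methyl group and is doubly bonded to N5. In the second, C9 carries a methyl group and a methylene end, and N4 carries N6 and an amino group. Two bonds form: C9-C3 and H6-N5. Two bonds break: N4-C9 and N6-H6. N4-N6 rises to a double bond, and C3-N5 drops to a single bond. C9 keeps its double bond to the methylene carbon, and the amino group stays on N4. The products are `C=C(C)C(C)N` and `[H]/N=N\N`.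

The saddle point and the minima on both sides were optimised at B3LYP-D3(BJ)/def2-SVP. The two other levels are single points on those geometries. Three questions remain open. How high is the barrier at the level of the geometries? What does the reaction energy come to there? What shift does each of the other levels bring?

The level is B3LYP-D3(BJ)/def2-SVP in the gas phase and the energies are given in electronic energy, unless something else is named; a barrier is counted from the separated molecules. For this step the calculation gives a barrier of 55.9 kcal/mol in electronic energy above the separated molecules at B3LYP-D3(BJ)/def2-SVP in the gas phase. The two sides of the reaction are separated by a reaction energy of -5.5 kcal/mol in electronic energy between the separate, relaxed molecules of the two sides at B3LYP-D3(BJ)/def2-SVP in the gas phase.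

Now for the single points, beginning with M06-2X/def2-TZVP. Its result for the saddle point is a barrier of 68.6 kcal/mol in electronic energy above the separated molecules at M06-2X/def2-TZVP//B3LYP-D3(BJ)/def2-SVP in the gas phase. The same single points yield a reaction energy of -5.8 kcal/mol in electronic energy between the separate, relaxed molecules of the two sides at M06-2X/def2-TZVP//B3LYP-D3(BJ)/def2-SVP in the gas phase. As for the shift, set against B3LYP-D3(BJ)/def2-SVP, M06-2X/def2-TZVP//B3LYP-D3(BJ)/def2-SVP raises the barrier, counted from the separated molecules, by 12.7 kcal/mol, both in electronic energy in the gas phase.

The remaining level is ωB97M-V/def2-TZVP. Its single points give a barrier of 69.9 kcal/mol in electronic energy above the separated molecules at ωB97M-V/def2-TZVP//B3LYP-D3(BJ)/def2-SVP in the gas phase. For the two sides of the reaction they return a reaction energy of -7.0 kcal/mol in electronic energy between the separate, relaxed molecules of the two sides at ωB97M-V/def2-TZVP//B3LYP-D3(BJ)/def2-SVP in the gas phase. The shift completes the answer: set against B3LYP-D3(BJ)/def2-SVP, ωB97M-V/def2-TZVP//B3LYP-D3(BJ)/def2-SVP raises the barrier, counted from the separated molecules, by 14.0 kcal/mol, both in electronic energy in the gas phase.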